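Two bonds have to change in `COC(=O)c1ccc([C@H:4]([CH:2]=[CH2:5])[S:7][C:9]#[N:8])cc1>>COC(=O)c1ccc(/[CH:4]=[CH:2]\[CH2:5][N:8]=[C:9]=[S:7])cc1`: N8-C5 forms and S7-C4 breaks. Reading on through the drawing, C2-C5 drops to a single bond and C4-C2 rises to a double bond, so the alkene moves along the chain toward the benzene ring. At the other end of the molecule, C9-S7 rises to a double bond and N8-C9 drops to a double bond, turning the cyano group on sulfur into an isothiocyanate on nitrogen. The methyl ester is drawn para to C4 and takes no part in these bond changes. The reacting atoms S7, C9, N8, C5, C2 and C4 form a ring of six atoms at the transition state.

The step drawn here, read from left to right, is a [3,3]-sigmatropic rearrangement of an allylic cyanate or thiocyanate to an isocyanate or isothiocyanate.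

Anyone planning this reaction asks one thing straight away: how high is the barrier? Other questions stand behind it. Does the figure depend on which kind of energy gets quoted? How far does it move with the method, on the same structures? And what does solvent do to it?

Before any figure, the ground rules: the level is ωB97M-V/def2-TZVP//B3LYP-D3(BJ)/def2-SVP in the gas phase and the energies are given in electronic energy, unless something else is named; a barrier is counted from the reactant at its lowest located minimum. The calculation puts the saddle point at a barrier of 25.7 kcal/mol in electronic energy above the reactant at its lowest located minimum at ωB97M-V/def2-TZVP//B3LYP-D3(BJ)/def2-SVP in the gas phase.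

That bare electronic energy is the starting point for a walk through the other kinds. Zero-point energy is the vibrational energy that a molecule keeps even in its lowest vibrational state. With that term included, the step stands at a barrier of 25.7 kcal/mol in electronic energy with zero-point energy above the reactant at its lowest located minimum at ωB97M-V/def2-TZVP//B3LYP-D3(BJ)/def2-SVP in the gas phase. Next comes a barrier of 25.1 kcal/mol in enthalpy above the reactant at its lowest located minimum at ωB97M-V/def2-TZVP//B3LYP-D3(BJ)/def2-SVP in the gas phase. Free energy brings a barrier of 27.0 kcal/mol in free energy (harmonic, 1 atm) above the reactant at its lowest located minimum at ωB97M-V/def2-TZVP//B3LYP-D3(BJ)/def2-SVP in the gas phase, and changing the standard state gives a barrier of 27.0 kcal/mol in free energy (harmonic, 1 M) above the reactant at its lowest located minimum at ωB97M-V/def2-TZVP//B3LYP-D3(BJ)/def2-SVP in the gas phase. Handling the low modes after Grimme gives a barrier of 26.5 kcal/mol in free energy (low modes after Grimme, 1 atm) above the reactant at its lowest located minimum at ωB97M-V/def2-TZVP//B3LYP-D3(BJ)/def2-SVP in the gas phase, and changing the standard state there gives a barrier of 26.5 kcal/mol in free energy (low modes after Grimme, 1 M) above the reactant at its lowest located minimum at ωB97M-V/def2-TZVP//B3LYP-D3(BJ)/def2-SVP in the gas phase. The method behind the geometries allows the same comparison: going from electronic energy to free energy (harmonic, 1 atm) at B3LYP-D3(BJ)/def2-SVP in the gas phase raises the barrier, counted from the reactant at its lowest located minimum, by 1.3 kcal/mol, while going from electronic energy to free energy (low modes after Grimme, 1 M) at B3LYP-D3(BJ)/def2-SVP in the gas phase moves the barrier, counted from the reactant at its lowest located minimum, by 0.8 kcal/mol, which counts as about the same.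

Now the method. Keeping the structures of the saddle point and of the minima on both sides as B3LYP-D3(BJ)/def2-SVP gave them, the barrier in electronic energy above the reactant at its lowest located minimum in the gas phase is 15.2 kcal/mol at B3LYP-D3(BJ)/def2-SVP, 18.9 kcal/mol at PBE0-D3(BJ)/def2-SVP, 23.6 kcal/mol at ωB97X-D/def2-SVP, 24.9 kcal/mol at ωB97X-D/def2-TZVP and 25.7 kcal/mol at ωB97M-V/def2-TZVP. Taken one at a time, set against B3LYP-D3(BJ)/def2-SVP, PBE0-D3(BJ)/def2-SVP//B3LYP-D3(BJ)/def2-SVP raises the barrier, counted from the reactant at its lowest located minimum, by 3.7 kcal/mol, both in electronic energy in the gas phase. Next, set against B3LYP-D3(BJ)/def2-SVP, ωB97X-D/def2-SVP//B3LYP-D3(BJ)/def2-SVP raises the barrier, counted from the reactant at its lowest located minimum, by 8.4 kcal/mol, both in electronic energy in the gas phase. And set against B3LYP-D3(BJ)/def2-SVP, ωB97X-D/def2-TZVP//B3LYP-D3(BJ)/def2-SVP raises the barrier, counted from the reactant at its lowest located minimum, by 9.7 kcal/mol, both in electronic energy in the gas phase.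

Solvent comes last. For toluene, going from the gas phase to a conductor-like polarizable continuum model of toluene at B3LYP-D3(BJ)/def2-SVP, in electronic energy, moves the barrier, counted from the reactant at its lowest located minimum, by 0.1 kcal/mol, which counts as about the same, and going from the gas phase to the SMD (solvation model based on density) continuum model of toluene at B3LYP-D3(BJ)/def2-SVP, in electronic energy, lowers the barrier, counted from the reactant at its lowest located minimum, by 1.2 kcal/mol. For acetonitrile, going from the gas phase to a conductor-like polarizable continuum model of acetonitrile at B3LYP-D3(BJ)/def2-SVP, in electronic energy, moves the barrier, counted from the reactant at its lowest located minimum, by 0.1 kcal/mol, which counts as about the same, and going from the gas phase to the SMD (solvation model based on density) continuum model of acetonitrile at B3LYP-D3(BJ)/def2-SVP, in electronic energy, lowers the barrier, counted from the reactant at its lowest located minimum, by 1.2 kcal/mol.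

This step has a reaction energy in electronic energy between the minima at the two ends of the path at B3LYP-D3(BJ)/def2-SVP in the gas phase that comes to -15.1 kcal/mol. It also has a reaction energy in electronic energy between the minima at the two ends of the path at ωB97M-V/def2-TZVP//B3LYP-D3(BJ)/def2-SVP in the gas phase that comes to -6.4 kcal/mol.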